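Reading the drawing, for later: `C1c2c([C@@]3(C#N)[C@@H]4C(C5(CC3)OCCO5)=CO[C@@H]41)cc(OC)c(OC[CH:3]=[CH2:5])[c:4]2>>C1COC2(O1)CC[C@@]1(C#N)c3cc(OC)c4[c:4]([C@H:3](CO4)[CH2:5])c3C[C@@H]3[C@H]1C2=CO3`. C4 is an aromatic ring carbon with no hydrogen, and it carries the unpaired electron. One ring neighbour of C4 bears the allyloxy oxygen, and the other bears a methylene of the polycyclic skeleton. The carbon holding the allyloxy oxygen is also bonded to the carbon with the methoxy group. On the chain, a methylene links that oxygen to C3, the internal alkene carbon, and C5 is the terminal alkene carbon.

The drawing shows an attack of an aryl radical on an allyl group that closes a five-membered ring. C3-C4 forms. C5-C3 falls to a single bond, which leaves the unpaired electron on C5.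

The forecaster thought the aryl radical very reactive. The forecaster reasoned that the new carbon-carbon bond would be much stronger than the alkene pi bond lost. The forecaster pictured an early transition state, so the forming bond should be long there. The forecaster judged the tether short and fairly rigid. Freezing the rotations of the allyl chain should add an entropy penalty to the electronic barrier.

Now the geometry. Begin with a C5-C3 distance of 1.32 Å at the reactant end of the path. The calculation then has a C3-C4 length of 2.35 Å in the transition state and C5-C3 measuring 1.34 Å in the transition state. On the forming bond, the guess of 2.32 Å for C3-C4 ended up 0.03 Å too short. For comparison, take C3-C4 measuring 1.52 Å in the path's last minimum and C5-C3 measuring 1.48 Å at the path's end.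

Next, the energies. Counting starts at the starting minimum, with gas-phase free energy (low modes treated after Grimme, 298 K, 1 atm). Both energies and geometries were taken from OrbMol v2, which is a neural network potential. The step needs a barrier of 2.4 kcal/mol. The blind forecast of 6.0 kcal/mol for the barrier came out 3.6 kcal/mol too high. For the balance of the step, the calculation finds a reaction energy of -33.7 kcal/mol, from the first minimum to the last. The path was followed from a single starting conformer. The potential imitates ωB97M-V in def2-TZVPD.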